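Three bonds have to be made or broken in `COC(OC)[C@H:8](C)[C:9](=O)[N:2]=[N+:4]=[N-:1]>>COC(OC)[C@H:8](C)[N:2]=[C:9]=O.[N:4]#[N:1]`: C8-N2 forms, while C8-C9 and N2-N4 break. As drawn, from left to right, this step is a Curtius rearrangement. The left side holds one molecule, the acyl azide `COC(OC)[C@H:8](C)[C:9](=O)[N:2]=[N+:4]=[N-:1]`. Its C9 is a carbonyl carbon, singly bonded to C8 and to N2, and N2 is the inner end of the azide chain N2, N4, N1. That chain is drawn with two double bonds, a formal positive charge on N4 and a formal negative charge on N1. C8 is drawn as a stereocentre and bears one hydrogen, a methyl group and the acetal carbon with its two methoxy groups. The right side holds two molecules, the isocyanate `COC(OC)[C@H:8](C)[N:2]=[C:9]=O` and dinitrogen `[N:4]#[N:1]`. In the isocyanate, C8 carries N2 where it carried C9, and C9 is bonded only to N2 and its oxygen. C9-N2 rises to a double bond. Dinitrogen consists of N4 and N1, and the bond N4-N1, drawn double in the azide, is drawn triple here. Neither product carries a formal charge.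

The comparison is of electronic energies in the gas phase; reaction energies are differences between the separate, relaxed molecules of the two sides; only the level of the energy changes: the geometries are those of B3LYP-D3(BJ)/def2-SVP. This step's reaction energy reads -48.0 kcal/mol at B3LYP/def2-SVP and -45.2 kcal/mol at B3LYP-D3(BJ)/def2-SVP: the reaction energy shifts by +2.8 kcal/mol. Within the class, over 224 counted steps, the shift has its median at +3.2 kcal/mol; +2.4 kcal/mol to +3.8 kcal/mol holds eight of ten; this step is among those counted and lies inside that span. On a further step of the class, the estimate of the reaction energy at B3LYP-D3(BJ)/def2-SVP is the value at B3LYP/def2-SVP plus 3.2 kcal/mol, with a margin of 0.8 kcal/mol, as far as that span reaches from the median; what the margin covers is the shift's spread among the counted steps, not the error of either level. On this step: -48.0 kcal/mol plus 3.2 kcal/mol gives -44.8 kcal/mol; the calculation at B3LYP-D3(BJ)/def2-SVP has -45.2 kcal/mol; the difference, 0.4 kcal/mol, is inside the margin. With the geometries unchanged, a better level, ωB97M-V/def2-TZVP, gives this step a reaction energy of -54.3 kcal/mol.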